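`O=[S@@:4]1[CH2:1][CH:8]=[CH:5][CH2:2][O:9]1>>O=[S:4]=[O:9].[CH2:1]=[CH:8][CH:5]=[CH2:2]`

`O=[S@:4]1[CH2:1][C:8](F)=[CH:5][CH2:2][O:9]1>>O=[S:4]=[O:9].F[C:8](=[CH2:1])[CH:5]=[CH2:2]`

The two reactions shown share their class: either one, taken from left to right as drawn, is a retro-hetero-Diels-Alder loss of sulfur dioxide from a sultine to a diene.

The single change between the two structures stands on C8: the hydrogen member has a hydrogen atom there, the fluoro member a fluorine atom. The left-hand side of each reaction is one molecule, a six-membered ring running through S4, C1, C8, C5, C2 and O9. The right-hand side of each is two molecules: sulfur dioxide, which holds S4 and O9, and an open-chain diene, which holds C1, C8, C5 and C2. In both members C1-S4 and C2-O9 are gone. C1-C8, C5-C2 and O9-S4 are double bonds on the right-hand side and single bonds on the left-hand side, and C8-C5 is a single bond on the right-hand side and a double bond on the left-hand side. On the left-hand side the changed group is on C8, an atom of two of these bonds, next to C1, which holds the sulfur bond that is lost. On the right-hand side it is on C8 as an inner carbon of the diene.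

A reaction energy is, for both members, the difference between the separate, relaxed molecules of the two sides, left-hand side subtracted from right-hand side; the same structures, those optimised at B3LYP-D3(BJ)/def2-SVP, are used at both levels; two reaction energies within 1.0 kcal/mol of each other are too close to call; otherwise the more negative one is named as the lower; what is compared throughout is the electronic reaction energy in the gas phase.

The reaction energies at B3LYP-D3(BJ)/def2-SVP are 14.4 kcal/mol (the hydrogen member) and 12.8 kcal/mol (the fluoro member); the fluoro member's reaction energy is the lower of the two, by 1.6 kcal/mol.

For the reaction energy at B3LYP-D3(BJ)/def2-TZVP the calculation returns 4.3 kcal/mol for the hydrogen member and 3.4 kcal/mol for the fluoro member; with a difference of 0.9 kcal/mol no lower member is named.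

The difference, the fluoro member's reaction energy less the hydrogen member's, is itself a reaction energy: that of a formal exchange, the fluoro member's reaction run forwards and the hydrogen member's run backwards.

The step from B3LYP-D3(BJ)/def2-SVP to B3LYP-D3(BJ)/def2-TZVP changes the reaction energy of the hydrogen member by -10.1 kcal/mol and that of the fluoro member by -9.4 kcal/mol; that takes the difference from -1.6 kcal/mol to -0.9 kcal/mol: a change of 0.7 kcal/mol.

The count for this class covers 306 pairs built from 266 reactions: 0.3 kcal/mol is the median size of a difference's change, 10.7 kcal/mol that of a reaction energy's shift; in eight pairs out of ten the change is 0.9 kcal/mol or less; for the 159 pairs that can be ranked at B3LYP-D3(BJ)/def2-SVP, the ranking at B3LYP-D3(BJ)/def2-TZVP is the same in 130, reversed in none and too close to call in 29; this pair is one of the pairs counted for the class.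

On a further pair from this class, no correction is applied: the difference at B3LYP-D3(BJ)/def2-SVP is taken over at B3LYP-D3(BJ)/def2-TZVP, and eight times out of ten that misses by 0.9 kcal/mol or less; of the 159 ranked pairs the ranking survives in 130; single reaction energies are shifted at least twice as much, 10.7 kcal/mol against 0.3 kcal/mol in the median; the counts compare one setting with the other and give no verdict on either level.

This pair's own difference changes by 0.7 kcal/mol between the two settings, within the rule's 0.9 kcal/mol; the ranking that can be given at B3LYP-D3(BJ)/def2-SVP, with the fluoro member lower, is too close to call at B3LYP-D3(BJ)/def2-TZVP.

How often such an estimate holds was counted on some computed cases of the class; for further cases it may hold less often.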